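`CC[CH:8]=[N+:6]=[N-:4].c1coc([C:1]#[CH:5])c1`

Notes to self, one saddle point. C8 ends the diazo unit and carries an ethyl group and a hydrogen. C1 is the alkyne carbon bearing the furan ring, and C5 at the other alkyne end bears a hydrogen.

The step in full: `CC[CH:8]=[N+:6]=[N-:4].c1coc([C:1]#[CH:5])c1>>CC[C@@H:8]1[N:6]=[N:4][CH:5]=[C:1]1c1ccco1`.

As drawn, from left to right, this step is a 1,3-dipolar cycloaddition of a diazo compound to an alkyne.

C8-C1 forms and N4-C5 forms, so a five-membered ring closes. C8-N6 drops to a single bond, and C1-C5 drops from a triple to a double bond.

The forecaster reasoned that a nucleophilic diazo carbon would favour the terminal alkyne carbon. Joining C8 to C1 should therefore carry an electronic penalty. The ethyl group on C8 and the furan ring on C1 would also get in each other's way. The furan ring should still ease the addition by narrowing the gap between the partners, and the ethyl group should raise the donor level of the dipole. The forecaster concluded that the barrier would lie somewhat above those of the easiest additions of this kind.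

For the overall energy, the forecaster reasoned that trading two pi bonds for two sigma bonds should release energy. It thought that the nonaromatic ring and the lost conjugation of the diazo group would give some of that back. The furan ring should stay conjugated at C1.

Convention for these notes: unless something else is named, barriers are counted from the separated molecules and given in electronic energy, in the gas phase, at ωB97M-V/def2-TZVP//B3LYP-D3(BJ)/def2-SVP.

On that footing the step needs an 11.5 kcal/mol barrier above the separated molecules, in electronic energy at ωB97M-V/def2-TZVP//B3LYP-D3(BJ)/def2-SVP in the gas phase.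

The blind forecast of 16.0 kcal/mol for the barrier in electronic energy above the separated molecules at ωB97M-V/def2-TZVP//B3LYP-D3(BJ)/def2-SVP in the gas phase was 4.5 kcal/mol too high.

Now the kinds of energy, one at a time. Zero-point energy is the vibrational energy a molecule keeps even in its lowest state. With that term in, the climb comes to a 12.6 kcal/mol barrier above the separated molecules, in electronic energy with zero-point energy at ωB97M-V/def2-TZVP//B3LYP-D3(BJ)/def2-SVP in the gas phase. Enthalpy brings a 12.1 kcal/mol barrier above the separated molecules, in enthalpy at ωB97M-V/def2-TZVP//B3LYP-D3(BJ)/def2-SVP in the gas phase. Free energy brings a 25.3 kcal/mol barrier above the separated molecules, in free energy (harmonic, 1 atm) at ωB97M-V/def2-TZVP//B3LYP-D3(BJ)/def2-SVP in the gas phase. The low-mode treatment gives a 25.8 kcal/mol barrier above the separated molecules, in free energy (low modes after Grimme, 1 atm) at ωB97M-V/def2-TZVP//B3LYP-D3(BJ)/def2-SVP in the gas phase. The other standard state goes with a 23.4 kcal/mol barrier above the separated molecules, in free energy (harmonic, 1 M) at ωB97M-V/def2-TZVP//B3LYP-D3(BJ)/def2-SVP in the gas phase. Its low-mode version stands at a 23.9 kcal/mol barrier above the separated molecules, in free energy (low modes after Grimme, 1 M) at ωB97M-V/def2-TZVP//B3LYP-D3(BJ)/def2-SVP in the gas phase.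

Back to electronic energy, now across levels. On the geometries optimised at B3LYP-D3(BJ)/def2-SVP, the saddle point's and those of the minima on both sides, the barrier in electronic energy above the separated molecules in the gas phase comes to 8.1 kcal/mol at B3LYP-D3(BJ)/def2-SVP, 13.8 kcal/mol at B3LYP/6-31G(d), 10.9 kcal/mol at M06-2X/6-311+G(d,p), 9.7 kcal/mol at PBE0-D3(BJ)/def2-TZVP and 11.5 kcal/mol at ωB97M-V/def2-TZVP. With B3LYP-D3(BJ)/def2-SVP as the reference, B3LYP/6-31G(d)//B3LYP-D3(BJ)/def2-SVP gives a barrier, counted from the separated molecules, that is 5.7 kcal/mol higher, in electronic energy in the gas phase. Next, with B3LYP-D3(BJ)/def2-SVP as the reference, M06-2X/6-311+G(d,p)//B3LYP-D3(BJ)/def2-SVP gives a barrier, counted from the separated molecules, that is 2.8 kcal/mol higher, in electronic energy in the gas phase. Then, with B3LYP-D3(BJ)/def2-SVP as the reference, PBE0-D3(BJ)/def2-TZVP//B3LYP-D3(BJ)/def2-SVP gives a barrier, counted from the separated molecules, that is 1.6 kcal/mol higher, in electronic energy in the gas phase.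

Where the step leads. The path ends with a -57.7 kcal/mol reaction energy between the minima at the two ends of the path, in electronic energy at ωB97M-V/def2-TZVP//B3LYP-D3(BJ)/def2-SVP in the gas phase. The geometry's own level has a -54.8 kcal/mol reaction energy between the minima at the two ends of the path, in electronic energy at B3LYP-D3(BJ)/def2-SVP in the gas phase. The separated species show a -61.8 kcal/mol reaction energy between the separate, relaxed molecules of the two sides, in electronic energy at ωB97M-V/def2-TZVP//B3LYP-D3(BJ)/def2-SVP in the gas phase.

The blind forecast of -48.0 kcal/mol for the reaction energy in electronic energy between the separate, relaxed molecules of the two sides at ωB97M-V/def2-TZVP//B3LYP-D3(BJ)/def2-SVP in the gas phase was 13.8 kcal/mol too high.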